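`c1ccc([C:6]2(c3ccccc3)[N:1]=[N:2][CH2:7][S:4]2)cc1`

Question: for the step drawn here, what sits at the reacting atoms, which bonds change, and what does the calculation make of the step within its class?

Answer: Two phenyl groups sit on C6, which also bears N1 and S4, and C7 is a methylene carbon between N2 and S4. The reaction as drawn is `c1ccc([C:6]2(c3ccccc3)[N:1]=[N:2][CH2:7][S:4]2)cc1>>c1ccc([C-:6](c2ccccc2)[S+:4]=[CH2:7])cc1.[N:1]#[N:2]`. As drawn, from left to right, this step is a loss of dinitrogen from a 2,5-dihydro-1,3,4-thiadiazole to a reactive thiocarbonyl ylide, which goes on to a thiirane in the Barton-Kellogg olefination. One molecule stands on the left and two stand on the right. The reactant is a five-membered ring of one sulfur atom, two nitrogen atoms and two carbon atoms, and it carries no formal charge. Within that ring, N1 and N2 share a double bond. C6 has no hydrogen, and its four bonds go to N1, S4 and the two phenyl groups. Two bonds break: C7-N2 and N1-C6. These are the only links between the two nitrogen atoms and the carbon atoms of the ring, and N1 and N2 leave as dinitrogen, a neutral molecule of two atoms. N2-N1 rises to a triple bond. The other product is an open chain with S4 between C6 and C7. C7-S4 rises to a double bond. In this product S4 bears a formal positive charge, and C6, now with three bonds, bears a formal negative charge. Neither product holds a bond between atoms that were unbonded in the reactant.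

Each reaction energy is taken between the separate, relaxed molecules of the two sides; one set of geometries, optimised at B3LYP-D3(BJ)/def2-SVP, serves both levels; the comparison is of electronic energies in the gas phase. The reaction energy of this step is 3.2 kcal/mol at B3LYP-D3(BJ)/def2-SVP, -6.5 kcal/mol at B3LYP-D3(BJ)/def2-TZVP, a shift of -9.7 kcal/mol; so the reaction energy changes sign with the level. Within the class, over 31 counted steps, shifts run from -10.9 kcal/mol to -8.9 kcal/mol in eight cases of ten, with a median of -9.8 kcal/mol; this step is among those counted and lies inside that span. For a further step of this class, its reaction energy at B3LYP-D3(BJ)/def2-SVP less 9.8 kcal/mol stands for the one at B3LYP-D3(BJ)/def2-TZVP, usually to within 1.1 kcal/mol, as far as that span reaches from the median; the margin is on the shift between the two levels alone, not on how accurate either level is. Applied to this step, the rule turns 3.2 kcal/mol into -6.6 kcal/mol (less 9.8 kcal/mol); the calculation at B3LYP-D3(BJ)/def2-TZVP has -6.5 kcal/mol; 0.1 kcal/mol apart, inside the margin.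

How often such an estimate holds was counted on some computed cases of the class; for further cases it may hold less often.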